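Question: trace the reaction `COC(=O)C[C:9]#[N+:3][S-:6].c1coc([CH:2]=[CH2:4])c1>>COC(=O)C[C:9]1=[N:3][S:6][C@H:2](c2ccco2)[CH2:4]1` from the reactant end of its path to the product end, and state its barrier.

Answer: at the reactant end stand two molecules. The nitrile sulfide `COC(=O)C[C:9]#[N+:3][S-:6]` has a chain carrying the ester group, and this chain ends in C9. C9 is drawn with a triple bond to N3, and N3 is joined to the terminal sulfur S6. N3 bears the formal positive charge and S6 the formal negative one. In the alkene `[CH2:4]=[CH:2]c1ccco1`, C2 and C4 are joined by a double bond. C2 carries the furan ring and one hydrogen, and C4 is a terminal methylene group with two hydrogens.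

On the right of the arrow, C9 is bonded to C4 and S6 is bonded to C2, so a ring closes through C9, N3, S6, C2 and C4. The product `COC(=O)C[C:9]1=[N:3][S:6][C@H:2](c2ccco2)[CH2:4]1` holds a five-membered ring. There N3 is bonded to C9 and S6, the formal charges on N3 and S6 are gone, and C2 is drawn as a stereocentre. The ester group and the furan ring are drawn alike on both sides of the arrow. Two bonds form, C9-C4 and S6-C2. C4-C2 drops to a single bond, and C9-N3 is drawn double in the product, against triple in the reactant.

As drawn, from left to right, this step is a 1,3-dipolar cycloaddition of a nitrile sulfide to an alkene.

What the drawings leave open is the place and height of the transition state and the timing of C9-C4 and S6-C2. The level is B3LYP-D3(BJ)/def2-SVP in the gas phase and the energies are given in electronic energy, unless something else is named; a barrier is counted from the complex of the two partners. Bond orders are Wiberg bond orders in the IAO basis.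

The two atom pairs to look at are C9-C4 and S6-C2. At 1% of the stretch of the path in which the bonds change the electronic energy at B3LYP-D3(BJ)/def2-SVP in the gas phase is 7.1 kcal/mol above the complex of the two partners, with C9-C4 at 2.64 Å (bond order 0.06), S6-C2 at 3.18 Å (0.05).

Where does the transition state lie? The transition state lies at 22% of the stretch of the path in which the bonds change. Judged by how far the bond changes have come, the transition state is early.

How high is it? The transition state carries a barrier of 10.6 kcal/mol in electronic energy above the complex of the two partners at B3LYP-D3(BJ)/def2-SVP in the gas phase. The same saddle point carries a barrier of 15.4 kcal/mol in electronic energy above the complex of the two partners at ωB97M-V/def2-TZVP//B3LYP-D3(BJ)/def2-SVP in the gas phase. The path has a single stage.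

Do C9-C4 and S6-C2 change together or one after the other? Along the path S6-C2 lags behind C9-C4. In numbers, C9-C4 reaches half of its change at 32% of the stretch of the path in which the bonds change, and S6-C2 reaches half of its change at 54% of that stretch.

The pairs C9-C4 and S6-C2 now come up once more. At 50% of the stretch of the path in which the bonds change the electronic energy at B3LYP-D3(BJ)/def2-SVP in the gas phase is 3.2 kcal/mol below the complex of the two partners, with C9-C4 at 1.67 Å (bond order 0.84), S6-C2 at 2.86 Å (0.42). At 50% of that stretch the path is not yet at its end: the energy there lies 32.5 kcal/mol above the minimum at the product end of the path. The step has a reaction energy in electronic energy between the minima at the two ends of the path at B3LYP-D3(BJ)/def2-SVP in the gas phase that comes to -35.7 kcal/mol. With the geometries unchanged, a better level, ωB97M-V/def2-TZVP, gives this step a reaction energy of -45.1 kcal/mol.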